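Two molecules meet here, and they can join in two orientations. The five-membered ring diene `c1ccc([C:2]2=[CH:4]C[CH:7]=[CH:6]2)cc1` carries a phenyl group on C2, and its partner is `[CH2:1]=[O:9]`, a carbonyl compound with a methylene end, C1, and an oxygen end, O9. The diene ends are C4 and C7. C4 is bonded to C2, the carbon that holds the phenyl group; C7 is bonded to C6, which holds only hydrogen.

On path 2 the carbon end goes to the phenyl side of the diene: C4-C1 forms and C7-O9 forms, giving `c1ccc([C:2]2=[CH:6][C@H:7]3C[C@@H:4]2[CH2:1][O:9]3)cc1`. On path 1 the partner is turned round: C7-C1 forms and C4-O9 forms, giving `c1ccc([C:2]2=[CH:6][C@H:7]3C[C@@H:4]2[O:9][CH2:1]3)cc1`. In both products the bond between C2 and C6 has become the double bond of the ring, and the diene double bonds C2-C4 and C6-C7 and the carbonyl bond C1-O9 drop to single bonds. Each product is a bridged bicyclic ether with the phenyl group on the remaining alkene. What differs is only which diene end takes carbon and which takes oxygen.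

That leaves plain questions. How evenly do the two new bonds grow on each path? Where does charge sit on the diene ends at the saddle point? How high is each barrier, and does either product lie at a different energy?

A word on terms: by bond order is meant the Wiberg bond order in the IAO basis, by charge the IAO charge, at B3LYP-D3(BJ)/def2-SVP. As to where the saddle points lie along the way, the transition state is central in both paths. A good deal is shared between them: the two paths are about the same in the mean share of their change in bond order that the two forming bonds have made, the charge on C1 and the charge on O9, all at the transition state.

Now path 2 on its own. Of its two new bonds, at the transition state of path 2, C7-O9 is less advanced than C4-C1. The diene ends at that point carry a charge of -0.14 e on C4 at the transition state of path 2 and a charge of -0.01 e on C7.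

Turning to path 1, the diene ends there carry a charge of -0.14 e on C7 at the transition state of path 1 and a charge of 0.00 e on C4. On each path, then, the negative charge is found on the diene end that is bonding to C1.

How evenly do the bond changes run? Set side by side, the synchronicity at the transition state of path 1, 0.83, is larger than that at the transition state of path 2, 0.71.

Next the energies, and the convention for them: energies are given in electronic energy at ωB97M-V/def2-TZVP//B3LYP-D3(BJ)/def2-SVP in the gas phase, unless something else is named, and a barrier is counted from the separated molecules. What do the products say? In the calculation, the reaction energy in electronic energy between the separate, relaxed molecules of the two sides at ωB97M-V/def2-TZVP//B3LYP-D3(BJ)/def2-SVP in the gas phase on path 1, -17.4 kcal/mol, and that on path 2, -17.4 kcal/mol, are about the same.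

The barriers remain. At the level used for the geometries, the barrier in electronic energy above the separated molecules at B3LYP-D3(BJ)/def2-SVP in the gas phase on path 1, 13.0 kcal/mol, is higher than that on path 2, 11.0 kcal/mol. With the energies refined, going from path 1 to path 2 lowers the barrier in electronic energy above the separated molecules at ωB97M-V/def2-TZVP//B3LYP-D3(BJ)/def2-SVP in the gas phase by 1.4 kcal/mol, from 16.3 kcal/mol to 14.9 kcal/mol. On that basis, path 2 is favoured over path 1, of the paths computed.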